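Read as drawn, the reactant `C=[C:8]=[N+:6]([C-:9]=C)[CH2:2]N` carries its formal positive charge on N6, which holds three carbon substituents. One is C8, doubly bonded to N6 and doubly bonded again to a terminal methylene end. The next is C9, which bears the formal negative charge and is itself doubly bonded to a terminal methylene end. The last is the methylene carbon C2, whose other neighbour is a primary amino group. In the product `C=[C:8]([N:6]=[C:9]=C)[CH2:2]N` no formal charges remain. C2, still carrying its amino group, is now attached to C8.

The step is thus a shift of the aminomethyl group from nitrogen to the neighbouring carbon: C2-N6 breaks and C2-C8 forms. As drawn, C8-N6 drops to a single bond and N6-C9 rises to a double bond. At the saddle point the atoms C2, N6 and C8 form a three-membered ring, while C9 lies outside it, so that one of the changing bonds is exocyclic to this ring.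

The saddle point and the minima on both sides of it were optimised at B3LYP-D3(BJ)/def2-SVP, and the two other levels enter as single points on those geometries. What remains open is a matter of numbers. How high is the barrier for this shift? By how much does its value differ once the energy is evaluated at another level? As a convention for what follows, energies are given in electronic energy at B3LYP-D3(BJ)/def2-SVP in the gas phase, unless something else is named, and a barrier is counted from the minimum at the reactant end of the path.

The differences are taken up ahead of the absolute values, one level after another. For the M06-2X evaluation, going from B3LYP-D3(BJ)/def2-SVP to M06-2X/def2-TZVP//B3LYP-D3(BJ)/def2-SVP, in electronic energy in the gas phase, raises the barrier, counted from the minimum at the reactant end of the path, by 4.6 kcal/mol. For the second single-point level, going from B3LYP-D3(BJ)/def2-SVP to ωB97M-V/def2-TZVP//B3LYP-D3(BJ)/def2-SVP, in electronic energy in the gas phase, raises the barrier, counted from the minimum at the reactant end of the path, by 6.0 kcal/mol.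

The barriers themselves come next, in the same order of levels: with the saddle point and the minima on both sides kept as optimised at B3LYP-D3(BJ)/def2-SVP, the barrier in electronic energy above the minimum at the reactant end of the path in the gas phase comes to 20.8 kcal/mol at B3LYP-D3(BJ)/def2-SVP, 25.4 kcal/mol at M06-2X/def2-TZVP and 26.7 kcal/mol at ωB97M-V/def2-TZVP.

The reaction energy of the same step is treated separately. On the geometry's own level the calculation yields a -61.8 kcal/mol reaction energy in electronic energy between the minima at the two ends of the path at B3LYP-D3(BJ)/def2-SVP in the gas phase. The first of the single-point evaluations returns a -66.1 kcal/mol reaction energy in electronic energy between the minima at the two ends of the path at M06-2X/def2-TZVP//B3LYP-D3(BJ)/def2-SVP in the gas phase. The remaining evaluation has a -66.7 kcal/mol reaction energy in electronic energy between the minima at the two ends of the path at ωB97M-V/def2-TZVP//B3LYP-D3(BJ)/def2-SVP in the gas phase.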